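A: Start with the drawn reactant, `c1ccc(C[C:4]2=[CH:3][CH:7]=[CH:5][C@@H:8]2[SiH3:9])cc1`. It is a five-membered carbon ring with two double bonds. The silyl group sits on C8, the one saturated ring carbon, and C8 also carries one hydrogen.

B: And the neighbours of C8?

A: C8 has two ring neighbours. C5 carries one hydrogen as its sole substituent. C4 carries the benzyl group, joined through its methylene carbon. Those two ring carbons are the places silicon can go to.

B: Set out the fork, then.

A: Path 1 is `c1ccc(C[C:4]2=[CH:3][CH:7]=[CH:5][C@@H:8]2[SiH3:9])cc1>>c1ccc(C[C:4]2=[CH:8][C@@H:5]([SiH3:9])[CH:7]=[CH:3]2)cc1`. Si9-C5 forms and Si9-C8 breaks. C8-C4 rises to a double bond, C7-C3 rises to a double bond, and C5-C7 and C3-C4 each drop to a single bond. The silyl group ends on C5, and the benzyl group stays on a ring carbon of a double bond.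

B: Path 2?

A: Path 2 is `c1ccc(C[C:4]2=[CH:3][CH:7]=[CH:5][C@@H:8]2[SiH3:9])cc1>>c1ccc(C[C@:4]2([SiH3:9])[CH:8]=[CH:5][CH:7]=[CH:3]2)cc1`. Here Si9-C4 forms and Si9-C8 breaks. C8-C5 and C3-C7 rise to double bonds, while C4-C3 and C7-C5 drop to single bonds. C4 ends up saturated, holding both silicon and the benzyl group.

B: Both paths move silicon by one ring position, and each breaks the bond to C8. What differs is the receiving carbon. What would one expect from the structures alone?

A: The forecaster pictured silicon bridging C8 and the receiving carbon in one event. It reasoned that silicon heading for C4 would have to come in over the benzyl group. The forecaster expected the benzyl methylene to bend out of the ring plane during that approach, and it expected nothing of the kind at C5. The forecaster argued that a saturated carbon bearing two substituents would make a poorer product than a ring with its benzyl group on an unsaturated carbon. It reasoned that the transition state would inherit part of that penalty. The forecaster expected that path 1 would have the lower barrier. Barriers are counted from the reactant at its lowest located minimum; unless something else is named they are given in electronic energy, in the gas phase, at ωB97M-V/def2-TZVP//B3LYP-D3(BJ)/def2-SVP. On the two barriers, the blind forecast that path 1 would have the lower barrier does not hold: the barrier in electronic energy above the reactant at its lowest located minimum at ωB97M-V/def2-TZVP//B3LYP-D3(BJ)/def2-SVP in the gas phase on path 1, 13.2 kcal/mol, and that on path 2, 14.1 kcal/mol, are about the same.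

B: Then look at the saddle points. Where does silicon stand in each?

A: Silicon stands with Si9-C5 at 2.14 Å and Si9-C8 at 2.16 Å at the transition state of path 1. It stands with Si9-C4 at 2.18 Å and Si9-C8 at 2.15 Å at the transition state of path 2.

B: And how far have the bonds changed overall?

A: Bond orders are Wiberg bond orders in the IAO basis, at B3LYP-D3(BJ)/def2-SVP. On that measure, the transition state is central in both paths. Set side by side, the two paths are about the same in the Si9-C8 distance, the mean share of their change in bond order that the two forming and breaking bonds have made and the synchronicity, all at the transition state.

B: Now the gap between the two barriers. What does the calculation give?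

A: The barrier in electronic energy above the reactant at its lowest located minimum at ωB97M-V/def2-TZVP//B3LYP-D3(BJ)/def2-SVP in the gas phase of path 2 and that of path 1 lie 0.9 kcal/mol apart, which counts as about the same. Path 1 and path 2 lie too close to name a winner.

B: What about the two products, each set against the reactant?

A: The reaction energy in electronic energy between the separate, relaxed molecules of the two sides at ωB97M-V/def2-TZVP//B3LYP-D3(BJ)/def2-SVP in the gas phase on path 1, 0.4 kcal/mol, is lower than that on path 2, 3.6 kcal/mol.

B: And at the level used for the geometries?

A: The barrier in electronic energy above the reactant at its lowest located minimum at B3LYP-D3(BJ)/def2-SVP in the gas phase on path 2, 15.7 kcal/mol, is higher than that on path 1, 14.6 kcal/mol.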